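Start with what is drawn. One molecule, `COC(=O)[N-:7][N+:2](C)=[CH2:6]`, has a methylene end at C6, a methyl group on N2 and a methoxycarbonyl group on N7. The other, `N#CC[C:8]#[CH:1]`, is a terminal alkyne: C1 carries only its hydrogen, and C8 carries a cyanomethyl group. Put the two together and the step is drawn as `COC(=O)[N-:7][N+:2](C)=[CH2:6].N#CC[C:8]#[CH:1]>>COC(=O)[N:7]1[N:2](C)[CH2:6][C:8](CC#N)=[CH:1]1`. C6-C8 forms and N7-C1 forms in the same step, while C6-N2 drops to a single bond and C1-C8 drops from a triple to a double bond. The product, `COC(=O)N1C=C(CC#N)CN1C`, holds a five-membered ring.

The one change is the group on C8. In the second member the cyanomethyl group gives way to a 4-bromophenyl ring, `Brc1ccc([C:8]#[CH:1])cc1`, and the other molecule stays as it was. The varied group therefore sits on a reacting atom, right next to C1. The cyanomethyl member keeps a methylene between C8 and its cyano group, while the aryl ring is joined straight to C8.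

The forecaster reasoned that an aryl ring conjugated with the triple bond would narrow the orbital gap to the other molecule. It reasoned that the ring would also spread out the character building at C8 as the new ring forms. The bromine was thought to add a mild pull of its own. The cyanomethyl group was thought to act only through its saturated carbon, and that alkyne should behave much like a plain alkyl alkyne. The forecaster expected the 4-bromophenyl member to have the lower barrier, and it guessed a moderate gap between the two.

Unless something else is named, an energy here is an electronic energy at ωB97M-V/def2-TZVP on geometries from B3LYP-D3(BJ)/def2-SVP in the gas phase and a barrier is counted from the separated molecules. As to the two barriers, the blind forecast that the 4-bromophenyl member would have the lower barrier does not hold: the barrier in electronic energy above the separated molecules at ωB97M-V/def2-TZVP//B3LYP-D3(BJ)/def2-SVP in the gas phase for the cyanomethyl member, 4.8 kcal/mol, is lower than that for the 4-bromophenyl member, 6.8 kcal/mol. The blind forecast of 2.5 kcal/mol for the gap by which the 4-bromophenyl member would lie below the other, both barriers taken in electronic energy above the separated molecules at ωB97M-V/def2-TZVP//B3LYP-D3(BJ)/def2-SVP in the gas phase, came out 4.5 kcal/mol too large. Going from the cyanomethyl member to the 4-bromophenyl member, the barrier in electronic energy above the separated molecules at ωB97M-V/def2-TZVP//B3LYP-D3(BJ)/def2-SVP in the gas phase of the 4-bromophenyl member lies 2.0 kcal/mol above that of the cyanomethyl member. Beside that stands a second pair of barriers: the barrier in electronic energy above the separated molecules at B3LYP-D3(BJ)/def2-SVP in the gas phase for the cyanomethyl member, -0.4 kcal/mol, is lower than that for the 4-bromophenyl member, 1.7 kcal/mol.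

Now to the transition states themselves, one bond at a time. By bond order is meant the Wiberg bond order in the IAO basis, at B3LYP-D3(BJ)/def2-SVP. The transition state is early in both members. Start at C8, the carbon that carries the changed group, where the optimised structures have C6-C8 at 2.35 Å at the transition state of the cyanomethyl member and C6-C8 at 2.38 Å at the transition state of the 4-bromophenyl member. At the terminal carbon C1, N7-C1 at the transition state of the 4-bromophenyl member, 2.12 Å, is shorter than that bond at the transition state of the cyanomethyl member, 2.19 Å. At the transition state of the cyanomethyl member, C6-C8 and N7-C1 are about equally far along, and at the transition state of the 4-bromophenyl member, N7-C1 and C6-C8 are about equally far along. The two members are about the same in the share of its change in bond order that C6-C8 has made and the share of its change in bond order that N7-C1 has made, all at the transition state. Both members end in the ring as drawn, and the reaction energy in electronic energy between the separate, relaxed molecules of the two sides at ωB97M-V/def2-TZVP//B3LYP-D3(BJ)/def2-SVP in the gas phase for the cyanomethyl member, -69.9 kcal/mol, is lower than that for the 4-bromophenyl member, -67.6 kcal/mol.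

Does the N7-C1 distance at the transition state go along with the barrier in this pair?

In this pair the lower barrier in electronic energy above the separated molecules at ωB97M-V/def2-TZVP//B3LYP-D3(BJ)/def2-SVP in the gas phase goes with the longer N7-C1 distance at the transition state.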